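The first thought on seeing these structures would go to the lactone bridge across the carbon ring. The step as drawn is `C[C:4]1=[C:1](Br)[C@H:10]2[C:11](=O)[O:2][C@@H:8]1[CH:3]=[CH:9]2>>O=[C:11]=[O:2].C[c:4]1[cH:8][cH:3][cH:9][cH:10][c:1]1Br`. The step drawn here, read from left to right, is a retro-Diels-Alder loss of carbon dioxide from the bicyclic adduct of a 2-pyrone and an alkyne.

The left side holds one molecule and the right side two. The six carbons C1, C4, C8, C3, C9 and C10 make up one ring with two double bonds in it, C1-C4 and C3-C9. C4 carries the methyl group and C1 the bromine. C8 and C10 are the two bridgeheads, each with one hydrogen. The bridge runs from C10 through the carbonyl carbon C11 and the ring oxygen O2 to C8. Two bonds break, C10-C11 and C8-O2. C11 and O2 leave with the carbonyl oxygen as carbon dioxide, and the six ring carbons remain as the benzene ring of the bromotoluene on the right.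

The forecaster reasoned that a new benzene ring and a very stable linear molecule would make the step release a great deal of energy. It reasoned that the transition state should therefore come early. Both breaking bonds should then be only moderately stretched at the top. The forecaster judged the carbon-oxygen bond the weaker of the two, and it expected that bond to stretch further than the stiffer carbon-carbon bond. The forecaster guessed a figure for each of those two lengths, and it guessed a figure for the barrier as well.

Now the energies, beginning with the whole step. Barriers are counted from the reactant at its lowest located minimum; unless something else is named they are given in electronic energy, in the gas phase, at ωB97M-V/def2-TZVP//B3LYP-D3(BJ)/def2-SVP. Between the two sides of the arrow the calculation gives a reaction energy of -43.9 kcal/mol in electronic energy between the separate, relaxed molecules of the two sides at ωB97M-V/def2-TZVP//B3LYP-D3(BJ)/def2-SVP in the gas phase. The surroundings come next. Going from the gas phase to a conductor-like polarizable continuum model of acetonitrile at B3LYP-D3(BJ)/def2-SVP, in electronic energy, lowers the barrier, counted from the reactant at its lowest located minimum, by 1.1 kcal/mol. Going from the gas phase to the SMD (solvation model based on density) continuum model of toluene at B3LYP-D3(BJ)/def2-SVP, in electronic energy, moves the barrier, counted from the reactant at its lowest located minimum, by 0.4 kcal/mol, which counts as about the same. Then the height of the climb itself, taken across several methods. With the saddle point and the minima on both sides kept as optimised at B3LYP-D3(BJ)/def2-SVP, the barrier in electronic energy above the reactant at its lowest located minimum in the gas phase comes to 15.3 kcal/mol at B3LYP-D3(BJ)/def2-SVP, 14.7 kcal/mol at B3LYP-D3(BJ)/6-31G(d), 17.7 kcal/mol at PBE0-D3(BJ)/def2-TZVP, 20.8 kcal/mol at ωB97X-D/def2-SVP and 20.2 kcal/mol at ωB97M-V/def2-TZVP. The blind forecast of 27.0 kcal/mol for the barrier in electronic energy above the reactant at its lowest located minimum at ωB97M-V/def2-TZVP//B3LYP-D3(BJ)/def2-SVP in the gas phase was 6.8 kcal/mol too high.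

Now the top of the climb. The saddle point carries a single imaginary frequency of 573i cm-1, and the path has a single stage. In the motion over the top, both bridge bonds take part: of the stretching of the two breaking bonds in the imaginary mode, C10-C11 makes up 45%.

Take the carbon-carbon bond of the bridge, with C10-C11 measuring 1.55 Å at the reactant end of the path and C10-C11 measuring 1.75 Å at the transition state. The forecast of 2.05 Å for C10-C11 was 0.30 Å too long. At the other bridgehead, the carbon-oxygen bond shows C8-O2 measuring 1.46 Å at the reactant end of the path and C8-O2 measuring 1.93 Å at the transition state. The forecast of 2.20 Å for C8-O2 was 0.27 Å too long.

Lengths are one yardstick, and bond orders are another. Bond orders are Wiberg bond orders in the IAO basis and charges are IAO charges, at B3LYP-D3(BJ)/def2-SVP. The bridge bonds stand at a bond order of 0.65 for C10-C11 at the transition state and a bond order of 0.44 for C8-O2. In the ring, the calculation has a bond order of 1.18 for C3-C8 and a bond order of 1.14 for C8-C4. The departing carbon dioxide unit shows a bond order of 1.40 for O2-C11.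

How far along is that on the way from one side of the arrow to the other? C10-C11 has made 28% of its change in bond order, and C8-O2 has made 50% of its change in bond order. On average the two breaking bonds stand at 39% of their change in bond order. The blind forecast that the transition state would be early holds: the transition state is early.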